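`c1ccc([N-:4][N+:7]#[CH:1])cc1.C[C:2]#[C:5]Br`

A phenyl ring sits on N4 of the dipole, C1 carries one hydrogen, and N7 lies between them. In the alkyne, a methyl group stands on C2 and a bromine on C5. The step as drawn is `c1ccc([N-:4][N+:7]#[CH:1])cc1.C[C:2]#[C:5]Br>>C[c:2]1[cH:1][n:7][n:4](-c2ccccc2)[c:5]1Br`. The step drawn here, read from left to right, is a 1,3-dipolar cycloaddition of a nitrile imine to an alkyne. Two bonds form, C1-C2 and N4-C5. The product holds a five-membered ring with the phenyl ring on one nitrogen.

The forecaster reasoned that the nitrile imine should be a reactive dipole and that C1 should be open to approach. The forecaster thought the bromine would polarise the alkyne and make C5 the electrophilic carbon, ready for N4. It reasoned that the methyl group on C2 would add a small cost to the barrier. The alkyne should still be a good partner for the dipole. The forecaster also reasoned that trading pi bonds for two new bonds should release energy, and that the new ring should add further stabilisation.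

The setting, unless another is named: electronic energy, ωB97M-V/def2-TZVP//B3LYP-D3(BJ)/def2-SVP, the gas phase, with a barrier measured from the separated molecules. The climb to the saddle point comes out as a barrier of 10.9 kcal/mol at ωB97M-V/def2-TZVP//B3LYP-D3(BJ)/def2-SVP in the gas phase, in electronic energy, above the separated molecules. The blind forecast of 12.0 kcal/mol for the barrier in electronic energy above the separated molecules at ωB97M-V/def2-TZVP//B3LYP-D3(BJ)/def2-SVP in the gas phase proved 1.1 kcal/mol too high, which counts as a hit.

Zero-point energy is the vibrational energy that every molecule retains even in its lowest vibrational state. With that term included, the climb is a barrier of 11.6 kcal/mol at ωB97M-V/def2-TZVP//B3LYP-D3(BJ)/def2-SVP in the gas phase, in electronic energy with zero-point energy, above the separated molecules. Enthalpy is the next kind of energy, with a barrier of 11.4 kcal/mol at ωB97M-V/def2-TZVP//B3LYP-D3(BJ)/def2-SVP in the gas phase, in enthalpy, above the separated molecules. Free energy follows, with a barrier of 22.6 kcal/mol at ωB97M-V/def2-TZVP//B3LYP-D3(BJ)/def2-SVP in the gas phase, in free energy (harmonic, 1 atm), above the separated molecules. The treatment of low modes comes next, with a barrier of 23.7 kcal/mol at ωB97M-V/def2-TZVP//B3LYP-D3(BJ)/def2-SVP in the gas phase, in free energy (low modes after Grimme, 1 atm), above the separated molecules. The standard state is the remaining choice, with a barrier of 20.7 kcal/mol at ωB97M-V/def2-TZVP//B3LYP-D3(BJ)/def2-SVP in the gas phase, in free energy (harmonic, 1 M), above the separated molecules. Its low-mode counterpart is a barrier of 21.8 kcal/mol at ωB97M-V/def2-TZVP//B3LYP-D3(BJ)/def2-SVP in the gas phase, in free energy (low modes after Grimme, 1 M), above the separated molecules.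

The same geometries can also be taken through other levels of theory. The barrier in electronic energy above the separated molecules in the gas phase, always with the saddle point and the minima on both sides as optimised at B3LYP-D3(BJ)/def2-SVP, comes to 7.3 kcal/mol at B3LYP-D3(BJ)/def2-SVP, 5.7 kcal/mol at B3LYP-D3(BJ)/6-31G(d), 9.1 kcal/mol at B3LYP-D3(BJ)/def2-TZVP, 12.9 kcal/mol at ωB97X-D/def2-TZVP and 10.9 kcal/mol at ωB97M-V/def2-TZVP.

Continuum solvent is the final change of setting. At B3LYP-D3(BJ)/def2-SVP, in electronic energy, the SMD (solvation model based on density) continuum model of acetonitrile in place of the gas phase moves the barrier, counted from the separated molecules, by 0.5 kcal/mol: the two values count as about the same.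

The path then leads to the product. For the energy of the whole step, the blind forecast of -78.0 kcal/mol for the reaction energy in electronic energy between the separate, relaxed molecules of the two sides at ωB97M-V/def2-TZVP//B3LYP-D3(BJ)/def2-SVP in the gas phase proved 32.0 kcal/mol too high. The path closes on a reaction energy of -105.3 kcal/mol at ωB97M-V/def2-TZVP//B3LYP-D3(BJ)/def2-SVP in the gas phase, in electronic energy, between the minima at the two ends of the path. The step also comes to a reaction energy of -110.0 kcal/mol at ωB97M-V/def2-TZVP//B3LYP-D3(BJ)/def2-SVP in the gas phase, in electronic energy, between the separate, relaxed molecules of the two sides.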